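Which bonds have to be made and broken in this step? Read them off the two sides: `C1CO[B:9]([CH2:5][CH:8]=[CH2:7])O1.c1csc([CH:4]=[O:6])c1>>c1csc([C@H:4]([CH2:7][CH:8]=[CH2:5])[O:6][B:9]2OCCO2)c1`. The step drawn here, read from left to right, is an allylboration of an aldehyde. Start on the left, where you have two molecules. One is a boronic ester: B9 stands in a five-membered ring with two oxygens and two carbons, and it carries an allyl chain through C5, with the double bond between C8 and C7. The other is an aldehyde: C4 is the carbonyl carbon, with its hydrogen, O6 is the carbonyl oxygen, and a thiophene ring is attached to C4 through the ring carbon next to sulfur. What do you find on the right? One molecule, a borate ester, in which the former aldehyde oxygen links the boron ring to a carbon chain. Now the bonds, one at a time. C7-C4 forms: the terminal carbon of the double bond, and not C5, is the one that ends up on the aldehyde carbon. B9-O6 forms, which puts the carbonyl oxygen on boron. C5-B9 breaks, and the chain leaves boron. What happens inside the chain? C8-C5 rises to a double bond and C7-C8 drops to a single bond, leaving C5 as the methylene end of a new alkene. O6-C4 drops to a single bond. And what has C4 become? It is a stereocentre, and the product is drawn with one definite configuration there.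

Each reaction energy is the difference between the separate, relaxed molecules of the two sides: what the product side has, less what the reactant side has; in this class two molecules become one; geometries, harmonic frequencies and energies are all computed at B3LYP-D3(BJ)/def2-SVP in the gas phase; 298.15 K, every species an ideal gas at 1 atm. This step's reaction energy is -37.6 kcal/mol in electronic energy and -20.2 kcal/mol in free energy: a correction of +17.4 kcal/mol. By itself the entropy term is +14.5 kcal/mol: of two molecules' translation and rotation only one molecule's is left in the product; the rest of the correction, +2.9 kcal/mol, is zero-point energy and thermal enthalpy. Over 22,021 computed steps of every class in which two molecules become one (up to 28 non-hydrogen atoms), +18.1 kcal/mol is the median correction, and from +16.1 kcal/mol to +19.7 kcal/mol lie four in five; for a similar step of a class not counted here: add 18.1 kcal/mol to its electronic reaction energy; margin 2.0 kcal/mol. That margin comes from the classes counted, most of them cycloadditions, and does not hold for every class: many steps that join two molecules add only about 15 kcal/mol. Within the class, over 98 counted steps, the correction has its median at +16.9 kcal/mol; +15.9 kcal/mol to +18.5 kcal/mol holds four of five; this step's own correction lies inside that range. The finer rule puts the reaction energy in free energy of a further step of the class at its electronic reaction energy plus 16.9 kcal/mol, margin 1.6 kcal/mol, that range's farthest reach from its median; the margins told here describe the correction's spread, not the reaction energy's accuracy. For this step the coarser estimate is -19.5 kcal/mol, the computed value -20.2 kcal/mol: 0.7 kcal/mol away, inside the coarser rule's margin of 2.0 kcal/mol. By the class's rule the estimate is -37.6 kcal/mol plus 16.9 kcal/mol, or -20.7 kcal/mol: a gap of 0.5 kcal/mol to the computed -20.2 kcal/mol, inside that rule's margin of 1.6 kcal/mol; the nearer estimate is the class's.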